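At the reactant end of the path, before any bond has started to change, all the atoms still belong to one molecule, and the step as drawn is `C[c:6]1[n:7][n:1](-c2ccc([N+](=O)[O-])cc2)[c:3](=O)[o:5]1>>C[C:6]#[N+:7][N-:1]c1ccc([N+](=O)[O-])cc1.O=[C:3]=[O:5]`. As drawn, from left to right, this step is a loss of carbon dioxide from a 1,3,4-oxadiazol-2(3H)-one to a nitrile imine.

Take the left side as a chemist reads it. The starting material, `C[c:6]1[n:7][n:1](-c2ccc([N+](=O)[O-])cc2)[c:3](=O)[o:5]1`, is a five-membered ring built from two carbons, two nitrogens and one oxygen. Walking round it, C6 is bonded to N7, N7 to N1, N1 to C3, C3 to O5, and O5 back to C6. Three of these atoms carry something outside the ring. C6 carries a methyl group. N1 carries a phenyl ring with a nitro group in the para position. C3 carries a carbonyl oxygen. N7 and O5 carry nothing outside the ring, and each has just its two ring neighbours. C3 stands between N1 and O5, and C6 stands between O5 and N7, so each of these two carbons holds two ring bonds that change.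

Now the bonds. Of the five ring bonds, four change and one stays. Two bonds break: C6-O5 and N1-C3. Those two breaks cut the ring into two fragments, and one molecule becomes two. One fragment holds C3, O5 and the carbonyl oxygen. C3-O5 rises to a double bond, and the fragment leaves as `O=[C:3]=[O:5]`, carbon dioxide, with C3 doubly bonded to each of its two oxygens. The other fragment holds C6, N7 and N1 and is the nitrile imine, `C[C:6]#[N+:7][N-:1]c1ccc([N+](=O)[O-])cc1`. C6-N7 rises to a triple bond, and the product is drawn with a formal plus charge on N7 and a formal minus charge on N1. The nitrogen-nitrogen bond stays in place as drawn. The methyl group stays on C6, and the nitrophenyl group stays on N1.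

At the saddle point of this path, how far have C6-O5 and N1-C3 come on their way from the reactant to the two products?

Energies are electronic, at B3LYP-D3(BJ)/def2-SVP in the gas phase, counted from the minimum at the reactant end of the path; how far a bond has come means the share made of its change in Wiberg bond order between the path's two ends. The barrier comes to 52.9 kcal/mol, the reaction energy to +35.7 kcal/mol. The saddle point has C6-O5 at 2.25 Å (bond order 0.17) and N1-C3 at 1.80 Å (bond order 0.50). At the saddle point the two breaking bonds have come 70% of their way on the mean; its class, 44 steps computed alike, has a median of 70%, with eight of ten from 68% to 70%: this step lies at the upper edge of that span, within a point of its end. Of these steps the half with a reaction energy of +37.1 kcal/mol or under has its saddle points at a median of 70%, the other half at 70%: within a point of each other: in this class the two halves do not part; this step is of the less uphill half. Its class beside two others computed alike, in the order of their median reaction energies; each gives that median and the median of how far the bonds have come at the saddle points: a 1,3-dipolar cycloaddition of a nitrile ylide to an alkene, 168 steps: -61.8 kcal/mol, 23%; a hetero-Diels-Alder reaction of a diene with a heterodienophile, 616 steps: -15.4 kcal/mol, 43%; this step's class, 44 steps: +37.1 kcal/mol, 70%. Of every 100 steps of this step's class 98 have the bond in C6-O5's place further along at the saddle point, 0 the one in N1-C3's place, and in 2 the two are level or no call can be made; in this step C6-O5 is the further along. Within 2 points of the median of this step's class: there lie eight of ten or more of its steps, and so much a next step of the class has to allow for. At the more reliable ωB97M-V/def2-TZVP the median reaction energy for the 1,3-dipolar cycloaddition of a nitrile ylide to an alkene would be about -70 kcal/mol in place of -61.8 kcal/mol.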